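Let us start at the reactant end of the path, with every bond still as drawn. You have `C/[N:2]=[N:7]/[N:4](N)[CH3:9]` in front of you. Read along the chain. A methyl group sits on N2, and N2 is joined by a double bond to N7. N7 is joined by a single bond to N4. N4 carries two further things: an amino group and the methyl carbon C9.

Now look at the other end, `C[N-:2][N:7]([N:4]=[NH2+])[CH3:9]`. Where is C9? It sits on N7. The methyl group has moved from one nitrogen to its neighbour. That names the bonds for you. C9-N4 breaks. C9-N7 forms. N2 is drawn with a negative charge in the product, the terminal nitrogen with a positive one, and N7-N2 drops to a single bond, while the bond from N4 to the terminal nitrogen rises to a double bond.

What is open, then? You can ask three things. Do the two bonds at C9 change together or one after the other? Where on the path does the transition state lie? How high is the climb to it?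

Two conventions are needed before you walk the path. For the energies, barriers are counted from the minimum at the reactant end of the path; unless something else is named they are given in electronic energy, in the gas phase, at B3LYP-D3(BJ)/def2-SVP. For the bonds, the charges are IAO charges and the bond orders are of Wiberg's kind, in the IAO basis.

Begin near the start of the stretch and keep your eye on C9 and its two nitrogen partners. The calculation finds that at 3% of the stretch of the path in which the bonds change the electronic energy at B3LYP-D3(BJ)/def2-SVP in the gas phase is 22.5 kcal/mol above the minimum at the reactant end of the path, with C9-N7 at 2.17 Å (bond order 0.03), C9-N4 at 1.58 Å (0.91). Note both distances and both bond orders, and keep them beside you.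

What is there to look at next? The same three atoms, at the top of the path. Ask where the methyl carbon stands between the nitrogen it is bonded to in the reactant and the nitrogen it is bonded to in the product. In the computed path, at 59% of the stretch of the path in which the bonds change the electronic energy at B3LYP-D3(BJ)/def2-SVP in the gas phase is 54.1 kcal/mol above the minimum at the reactant end of the path, with C9-N7 at 1.96 Å (bond order 0.39), C9-N4 at 2.07 Å (0.35). Set these figures against the ones you noted and see for yourself what each bond has done.

Is this point the transition state? Yes: the transition state comes at 59% of the stretch of the path in which the bonds change. How is that position to be judged? Here judged by how far the bond changes have come, the transition state is central.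

That leaves the height. The path's own top corresponds to a barrier of 54.1 kcal/mol in electronic energy above the minimum at the reactant end of the path at B3LYP-D3(BJ)/def2-SVP in the gas phase. A second method, applied to the same geometries, yields a barrier of 57.5 kcal/mol in electronic energy above the minimum at the reactant end of the path at ωB97M-V/def2-TZVP//B3LYP-D3(BJ)/def2-SVP in the gas phase.

And the question of sequence at C9? The computed bond orders settle it: along the path C9-N4 changes before C9-N7.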